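Two bonds have to be made in `C=CC[N+:4](=[CH2:3])[O-:8].O=[N+]([O-])[CH:9]=[CH2:1]>>C=CC[N:4]1[CH2:3][C@H:9]([N+](=O)[O-])[CH2:1][O:8]1`: C3-C9 and O8-C1. And what has to go? Nothing breaks outright, as you can see from the drawing. C3-N4 drops to a single bond, and C9-C1 drops to a single bond.

Look at the left-hand partner, `C=CC[N+:4](=[CH2:3])[O-:8]`. It is a nitrone: N4 carries a formal plus charge and a double bond to the methylene carbon C3, O8 carries a formal minus charge, and an allyl group stands on N4. Now take the other partner, `[CH2:1]=[CH:9][N+](=O)[O-]`, which is nitroethene. C9 bears the nitro group, and C1 is the methylene end of the double bond.

Which end goes where? You read that off the product, `C=CC[N:4]1[CH2:3][C@H:9]([N+](=O)[O-])[CH2:1][O:8]1`. C3 is joined to C9, the carbon with the nitro group, and O8 is joined to C1. Walk round the ring as drawn: N4, C3, C9, C1, O8, and back to N4. That is a ring of five atoms, three of them from the nitrone and two from the nitroethene. What has become of the formal charges on N4 and O8? They are gone from the drawing: N4 now has three single bonds, to C3, to O8 and to the allyl group, and O8 has two. The nitro group keeps its own formal charges and stays on C9, which is drawn as a stereocentre in the product. And the allyl double bond? It stands outside the ring, drawn the same on both sides of the arrow.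

Both new bonds form in the same step, over one saddle point. What does that saddle point look like? There the reacting atoms form a ring of five atoms, and the arrangement is endo. So how high is the pass?

Energies are electronic, at B3LYP-D3(BJ)/def2-SVP; the barrier is counted from the complex of the two partners; each number in a solvent rests on single points at the gas-phase geometries and is set against the gas phase; 0.5 kcal/mol or less counts as about the same. The calculation gives this cycloaddition a barrier of 9.0 kcal/mol in the gas phase. With the conductor-like model, acetonitrile raises the barrier by 0.1 kcal/mol; toluene raises it by 0.1 kcal/mol: both count as about the same as in the gas phase. With SMD, acetonitrile lowers the barrier by 0.3 kcal/mol; toluene leaves it unchanged to the tenth of a kcal/mol: both count as about the same as in the gas phase. For each solvent the two continuum models, the conductor-like one and SMD, give barriers within 0.5 kcal/mol of each other. The charges are IAO charges. The labelled atoms are C1 and C9 of the nitroethene and C3, N4 and O8 of the nitrone: C3-C9 and O8-C1 form at them, C3-N4 and C9-C1 drop to single bonds, and N4-O8 is drawn single on both sides. At the transition state the labelled atoms bear 0.30 e less charge, signs aside, than at the reactant end of the path. In every 100 steps computed alike whose labelled atoms bear over 0.10 e less charge, signs aside, at the transition state, acetonitrile in the conductor-like model lowers the barrier in 31, raises it in 33 and leaves it about the same in 36: this step belongs to the 36 with about the same barrier; in SMD acetonitrile leaves this step's barrier about the same.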